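`COC[C@H:4](C)[OH:9].FC[CH:8]=[O:3]`

C4 carries a methyl group, a methoxymethyl group, the hydroxyl oxygen O9 and the hydrogen H4, and H9 is bonded to O9. C8 is an aldehyde carbon: it holds O3 by a double bond, and next to it stands a carbon bearing fluorine. The reaction as drawn is `COC[C@H:4](C)[OH:9].FC[CH:8]=[O:3]>>COC[C:4](C)=[O:9].FC[CH2:8][OH:3]`. As drawn, from left to right, this step is an uncatalysed transfer of two hydrogens from an alcohol to a carbonyl group.

Which bonds change? H4-C4 and O9-H9 break, H4-C8 and H9-O3 form, C4-O9 rises to a double bond and C8-O3 drops to a single bond.

What would that cost? The forecaster reasoned that a hydride and a proton moving in one motion should be costly with no metal or acid to polarise the carbonyl and hold the two oxygens together. It expected the carbonyl at C8 to be only weakly activated. The forecaster thought the fluorine would make C8 a better hydride acceptor and trim the barrier a little. The methoxymethyl group next to C4 should do little to help.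

Would the step release energy? The forecaster reasoned that the change should run downhill because a ketone would be a more stable carbonyl than an aldehyde. It expected the fluorine to destabilise the aldehyde and push further that way. It expected the ether-bearing carbon to destabilise the ketone slightly and push back. The forecaster concluded that the step should be exothermic on balance.

How high is the climb? Here the level is ωB97M-V/def2-TZVP//B3LYP-D3(BJ)/def2-SVP in the gas phase, energies are told in electronic energy and a barrier is measured from the separated molecules, save where something else is named. The calculation gives a 27.1 kcal/mol barrier in electronic energy above the separated molecules at ωB97M-V/def2-TZVP//B3LYP-D3(BJ)/def2-SVP in the gas phase. The blind forecast of 37.0 kcal/mol for the barrier in electronic energy above the separated molecules at ωB97M-V/def2-TZVP//B3LYP-D3(BJ)/def2-SVP in the gas phase was 9.9 kcal/mol too high.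

From where else can it be counted? The two partners also form a complex, and from that zero the path shows a 31.0 kcal/mol barrier in electronic energy above the complex of the two partners at ωB97M-V/def2-TZVP//B3LYP-D3(BJ)/def2-SVP in the gas phase. Counted from the complex of the two partners the barrier in electronic energy at B3LYP-D3(BJ)/def2-SVP in the gas phase is 8.5 kcal/mol higher than counted from the separated molecules. Keep basis-set superposition in mind: with a double-zeta basis, partners that sit close use each other's basis functions, so the complex and the saddle point both come out a few kcal/mol too low relative to the separated molecules.

What do other levels make of the same geometries? With the saddle point and the minima on both sides kept as optimised at B3LYP-D3(BJ)/def2-SVP, the barrier in electronic energy above the separated molecules in the gas phase comes to 16.5 kcal/mol at B3LYP-D3(BJ)/def2-SVP, 20.0 kcal/mol at B3LYP-D3(BJ)/6-31G(d), 25.8 kcal/mol at ωB97X-D/6-311+G(d,p) and 27.1 kcal/mol at ωB97M-V/def2-TZVP.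

Now the shifts against the level of the geometry itself. Set against B3LYP-D3(BJ)/def2-SVP, B3LYP-D3(BJ)/6-31G(d)//B3LYP-D3(BJ)/def2-SVP raises the barrier, counted from the separated molecules, by 3.5 kcal/mol; both barriers are in electronic energy in the gas phase. Set against B3LYP-D3(BJ)/def2-SVP, ωB97X-D/6-311+G(d,p)//B3LYP-D3(BJ)/def2-SVP raises the barrier, counted from the separated molecules, by 9.3 kcal/mol; both barriers are in electronic energy in the gas phase.

Where does the step lead? The path ends on a -5.7 kcal/mol reaction energy in electronic energy between the minima at the two ends of the path at ωB97M-V/def2-TZVP//B3LYP-D3(BJ)/def2-SVP in the gas phase. The step carries a -4.8 kcal/mol reaction energy in electronic energy between the separate, relaxed molecules of the two sides at ωB97M-V/def2-TZVP//B3LYP-D3(BJ)/def2-SVP in the gas phase. The same path shows a -5.2 kcal/mol reaction energy in electronic energy between the minima at the two ends of the path at B3LYP-D3(BJ)/def2-SVP in the gas phase. The blind forecast of -6.0 kcal/mol for the reaction energy in electronic energy between the separate, relaxed molecules of the two sides at ωB97M-V/def2-TZVP//B3LYP-D3(BJ)/def2-SVP in the gas phase was 1.2 kcal/mol too low, which counts as a hit.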